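The bonds that have to break in `COC1=[CH:5][C@@:9]2(C3OCCO3)[N:4]=[N:8][C@@H:3]1[N:2]=[N:6]2>>COc1[cH:3][n:8][n:4][c:9](C2OCCO2)[cH:5]1.[N:6]#[N:2]` are C3-N2 and N6-C9, and no pair of atoms acquires a bond that it lacked in the reactant. As drawn, from left to right, this step is a retro-Diels-Alder loss of dinitrogen from the bicyclic adduct of an azine and an alkyne. The reactant, `COC1=[CH:5][C@:9]2(C3OCCO3)[N:6]=[N:2][C@H:3]1[N:8]=[N:4]2`, is a bicycle of eight ring atoms in which three two-atom bridges span the bridgehead carbons C3 and C9: N2-N6, N4-N8, and a carbon bridge of C5 and the unlabelled ring carbon that carries the methoxy group. Each bridge is drawn with a double bond. In the carbon bridge, C5 is the end attached to C9 and the methoxy-bearing carbon the end attached to C3. C3 bears a hydrogen, C9 bears a dioxolane ring through the ring carbon between its two oxygens, and both bridgeheads are stereocentres. The product side holds two molecules. One, `COc1[cH:3][n:8][n:4][c:9](C2OCCO2)[cH:5]1`, is a pyridazine, a six-membered ring with N4 and N8 as its adjacent nitrogens. The other, `[N:6]#[N:2]`, is dinitrogen, made up of N2 and N6, whose bond is drawn double in the reactant and triple here. C3-N8, C9-N4 and C9-C5, drawn single in the reactant, are bonds of the pyridazine ring, as is N4-N8. Neither C3 nor C9 is a stereocentre in the pyridazine, whose ring runs through C3, N8, N4, C9, C5 and the methoxy-bearing carbon. Throughout this class one molecule becomes two; the level is B3LYP-D3(BJ)/def2-SVP in the gas phase, for geometries and harmonic frequencies too; a reaction energy here is the product side's energy less the reactant side's, taken between the separate, relaxed molecules of the two sides. A correction of -2.1 kcal/mol leads from this step's reaction energy of -61.5 kcal/mol in electronic energy to -63.6 kcal/mol with zero-point energy. Every vibration keeps some energy even at absolute zero, its zero-point energy, and the correction is the change of that energy; one molecule ends as two, so some vibrations have turned into free motion, and the product side holds less zero-point energy. Across all classes, over 8,900 computed steps in which one molecule becomes two (none larger than 27 non-hydrogen atoms), -3.7 kcal/mol is the median correction, and from -5.0 kcal/mol to -2.4 kcal/mol lie four in five; so the rule by the count of molecules reads, for a step of no known class: its electronic reaction energy less 3.7 kcal/mol, with 1.3 kcal/mol as the margin. For the 54 steps counted in this class alone the correction has a median of -2.4 kcal/mol and spans -2.5 kcal/mol to -2.2 kcal/mol in four cases of five; this step's own correction lies over that range. On a further step of the class the estimate of the reaction energy with zero-point energy is its electronic reaction energy less 2.4 kcal/mol, with a margin of 0.2 kcal/mol, that range's farthest reach from its median, which covers at least four in five of the counted steps; the margins told here describe the correction's spread, not the reaction energy's accuracy. For this step the count of molecules alone leads to -65.2 kcal/mol, the calculation to -63.6 kcal/mol: a gap of 1.6 kcal/mol, outside the count's margin of 1.3 kcal/mol. By the class's median, -61.5 kcal/mol less 2.4 kcal/mol, the estimate for this step is -63.9 kcal/mol: a gap of 0.3 kcal/mol to the computed -63.6 kcal/mol, outside the class's margin of 0.2 kcal/mol; on this step the class's rule is the closer of the two.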